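We start with what is drawn on the board: `Fc1c(F)c(F)c(/[CH:4]=[CH:2]/[O:3][CH2:1][C:7]#[CH:6])c(F)c1F>>Fc1c(F)c(F)c([C@@H:4]([CH:6]=[C:7]=[CH2:1])[CH:2]=[O:3])c(F)c1F`. A pentafluorophenyl ring sits on C4, the outer end of the vinyl unit, and its neighbour C2 carries the oxygen O3. On the far side of O3 we find the methylene carbon C1, which is joined to the alkyne carbon C7, and C6 is the alkyne's terminal carbon. Walking from C4 through C2, O3, C1 and C7 to C6, we count the six atoms of the transition-state ring. C4-C6 forms and O3-C1 breaks. C2-O3 rises to a double bond and C4-C2 drops to a single bond. C1-C7 rises to a double bond and C7-C6 drops to a double bond. The step drawn here, read from left to right, is a propargyl Claisen-type [3,3]-sigmatropic rearrangement to an allene.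

The forecaster reasoned that the new aldehyde carbonyl should carry the step downhill. It reasoned that the allene and the lost conjugation of the ring on C4 should temper that gain. The forecaster thought that the electron-withdrawing ring should not raise the barrier much. It expected the alkyne end to add to the barrier.

How high is the saddle point, then? The level is ωB97M-V/def2-TZVP//B3LYP-D3(BJ)/def2-SVP in the gas phase and the energies are given in electronic energy, unless something else is named; a barrier is counted from the reactant at its lowest located minimum. We begin with a 32.7 kcal/mol barrier in electronic energy above the reactant at its lowest located minimum at ωB97M-V/def2-TZVP//B3LYP-D3(BJ)/def2-SVP in the gas phase. On the height of this climb, the blind forecast of 32.0 kcal/mol for the barrier in electronic energy above the reactant at its lowest located minimum at ωB97M-V/def2-TZVP//B3LYP-D3(BJ)/def2-SVP in the gas phase was 0.7 kcal/mol too low, which counts as a hit.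

Now we walk through the kinds of energy. Adding the zero-point energy brings us to a 30.6 kcal/mol barrier in electronic energy with zero-point energy above the reactant at its lowest located minimum at ωB97M-V/def2-TZVP//B3LYP-D3(BJ)/def2-SVP in the gas phase. Enthalpy comes next, with a 30.3 kcal/mol barrier in enthalpy above the reactant at its lowest located minimum at ωB97M-V/def2-TZVP//B3LYP-D3(BJ)/def2-SVP in the gas phase. The calculation then offers a 31.2 kcal/mol barrier in free energy (harmonic, 1 atm) above the reactant at its lowest located minimum at ωB97M-V/def2-TZVP//B3LYP-D3(BJ)/def2-SVP in the gas phase.

The treatment of low modes after Grimme gives each vibration an entropy between that of a harmonic oscillator and that of a free rotor, closer to the rotor the softer the vibration, and it leaves zero-point energy and enthalpy harmonic. That treatment yields a 31.0 kcal/mol barrier in free energy (low modes after Grimme, 1 atm) above the reactant at its lowest located minimum at ωB97M-V/def2-TZVP//B3LYP-D3(BJ)/def2-SVP in the gas phase.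

Next we keep the geometries and change the level. With the saddle point and the minima on both sides kept as optimised at B3LYP-D3(BJ)/def2-SVP, the barrier in electronic energy above the reactant at its lowest located minimum in the gas phase comes to 28.7 kcal/mol at B3LYP-D3(BJ)/def2-SVP, 33.1 kcal/mol at M06-2X/6-311+G(d,p), 34.4 kcal/mol at M06-2X/def2-TZVP, 32.4 kcal/mol at ωB97X-D/6-311+G(d,p) and 32.7 kcal/mol at ωB97M-V/def2-TZVP.

We add a continuum model at the end. Taking acetonitrile, going from the gas phase to the SMD (solvation model based on density) continuum model of acetonitrile at B3LYP-D3(BJ)/def2-SVP, in electronic energy, moves the barrier, counted from the reactant at its lowest located minimum, by 0.0 kcal/mol, which counts as about the same.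

Where does the step lead? The path ends with a -17.6 kcal/mol reaction energy in electronic energy between the minima at the two ends of the path at ωB97M-V/def2-TZVP//B3LYP-D3(BJ)/def2-SVP in the gas phase. The relaxed molecules give a -19.7 kcal/mol reaction energy in electronic energy between the separate, relaxed molecules of the two sides at ωB97M-V/def2-TZVP//B3LYP-D3(BJ)/def2-SVP in the gas phase. The blind forecast of -13.0 kcal/mol for the reaction energy in electronic energy between the separate, relaxed molecules of the two sides at ωB97M-V/def2-TZVP//B3LYP-D3(BJ)/def2-SVP in the gas phase was 6.7 kcal/mol too high.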